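`FC(F)(F)[C:1]#[N+:2][S-:8].N#CC[N:3]=[CH2:4]`

Start with the groups around the reacting atoms. C1 bears the trifluoromethyl group directly, and N2 links C1 to S8, with a positive formal charge drawn on N2 and a negative one on S8. On the other molecule, N3 is double-bonded to C4, a bare methylene end, and the other neighbour of N3 is a methylene carbon that carries the cyano group. The step as drawn: `FC(F)(F)[C:1]#[N+:2][S-:8].N#CC[N:3]=[CH2:4]>>N#CC[N:3]1[S:8][N:2]=[C:1](C(F)(F)F)[CH2:4]1`. Partner A is `FC(F)(F)[C:1]#[N+:2][S-:8]`, which bears C1, N2 and S8, and partner B is `[CH2:4]=[N:3]CC#N`, which bears N3 and C4.

Bookkeeping from the drawing: two bonds form, C1-C4 and S8-N3, and they close a ring. Counting around the product, that ring holds five atoms. C4-N3 drops to a single bond. C1-N2 is drawn triple on the left and double on the right. The step drawn here, read from left to right, is a 1,3-dipolar cycloaddition of a nitrile sulfide to an imine. This way round is computed here as a rival to the other one; whether partners of these two kinds take it in an experiment is not said here.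

Open questions for the saddle point: how long are the two new bonds there, and which of them has come further? Which partner hands over electrons? What does it cost to bend each partner into shape? How high is the climb, and where does the step end?

Geometry goes first. The optimised saddle point has C1-C4 at 2.11 Å and S8-N3 at 2.66 Å at the transition state, and it carries a single imaginary frequency of 339i cm-1. For scale, the ring-closed structure has a C1-C4 distance of 1.53 Å at the product end of the path and an S8-N3 distance of 1.76 Å.

Bond orders are the next thing to look at. The bond orders are of Wiberg's kind, in the IAO basis and the charges are IAO charges, at B3LYP-D3(BJ)/def2-SVP. The two new bonds appear as C1-C4 with a bond order of 0.35 at the transition state and S8-N3 with a bond order of 0.25. The two drawn multiple bonds stand as C1-N2 with a bond order of 2.08 and C4-N3 with a bond order of 1.64. As for the distance covered, C1-C4 has covered 36% of the way to its product bond order, and S8-N3 has covered 27% of the way to its product bond order. The two forming bonds have made 31% of their change in bond order on average. Placed between reactants and product, the transition state is early, and the path has a single stage.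

Now the electrons. Here partner A has given up 0.07 e of charge at the transition state, and partner B has taken up 0.07 e of charge at the transition state. Inside partner A, the atom to watch is S8, which has -0.03 e on S8 at the reactant end of the path and then 0.18 e on S8 at the transition state.

Time for the energies. The level is M06-2X/def2-TZVP//B3LYP-D3(BJ)/def2-SVP in the gas phase and the energies are given in enthalpy, unless something else is named; a barrier is counted from the complex of the two partners. The calculation finds a barrier in enthalpy above the complex of the two partners at M06-2X/def2-TZVP//B3LYP-D3(BJ)/def2-SVP in the gas phase that comes to 15.3 kcal/mol.

The cost of bending each partner is the next question. The electronic distortion energy of partner B at B3LYP-D3(BJ)/def2-SVP in the gas phase, 6.8 kcal/mol, is smaller than that of partner A, 15.3 kcal/mol. The 15.3 kcal/mol of electronic energy to distort partner A, the 6.8 kcal/mol of electronic energy to distort partner B and the electronic interaction energy of -17.9 kcal/mol between them add up to the barrier of 4.2 kcal/mol in electronic energy above the separated molecules at B3LYP-D3(BJ)/def2-SVP in the gas phase.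

The path ends at the closed ring, with a reaction energy in enthalpy between the minima at the two ends of the path at M06-2X/def2-TZVP//B3LYP-D3(BJ)/def2-SVP in the gas phase that comes to -36.9 kcal/mol.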